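The bonds to make and break in `O=[N+]([O-])c1ccc(-c2ccc(-[c:5]3[o:3][c:1](=O)[s:4][n:7]3)cc2)cc1>>O=[C:1]=[O:3].O=[N+]([O-])c1ccc(-c2ccc([C:5]#[N+:7][S-:4])cc2)cc1`: C5-O3 breaks, S4-C1 breaks, C1-O3 rises to a double bond, and C5-N7 is drawn double in the ring and triple in the product. So two ring bonds go, and no two atoms that start apart end up joined: this step is a fragmentation.

Walk round the five-membered ring of `O=[c:1]1[o:3][c:5](-c2ccc(-c3ccc([N+](=O)[O-])cc3)cc2)[n:7][s:4]1` to keep the labels straight. C5 carries the aryl group, then comes O3, then C1 with its exocyclic carbonyl oxygen, then S4, then N7, which is bonded to C5. The aryl group is a biphenyl unit with a para nitro group on the outer ring.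

Cutting C5-O3 and S4-C1 splits the ring into two fragments. One holds C1, O3 and the carbonyl oxygen: that is carbon dioxide, `O=[C:1]=[O:3]`. C1 starts with three neighbours, O3, S4 and the carbonyl oxygen, and ends with two. The other fragment holds C5, N7 and S4 as a chain on the biphenyl unit, a nitrile sulfide, `O=[N+]([O-])c1ccc(-c2ccc([C:5]#[N+:7][S-:4])cc2)cc1`. Here the sulfur-nitrogen bond of the ring is still in place, N7 carries a formal positive charge, S4 carries a formal negative charge, and C5 has only the aryl carbon and N7 as neighbours. Note for later: the nitro group and the biphenyl unit are drawn alike on the two sides.

How high is the saddle point between the ring and the two fragments?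

Energies are electronic, at B3LYP-D3(BJ)/def2-SVP; the barrier is counted from the minimum at the reactant end of the path; each number in a solvent rests on single points at the gas-phase geometries and is set against the gas phase; 0.5 kcal/mol or less counts as about the same.

The calculation finds for this step a barrier of 34.3 kcal/mol in the gas phase.

C5 carries the aryl group on both sides of the reaction as drawn.

In acetonitrile the conductor-like model lowers the barrier by 1.4 kcal/mol and SMD lowers it by 1.8 kcal/mol.

O3 is the ring oxygen on the left side and an oxygen of carbon dioxide on the right.

In toluene the conductor-like model lowers the barrier by 0.7 kcal/mol and SMD lowers it by 1.0 kcal/mol.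

In the conductor-like model the barrier comes out 0.7 kcal/mol lower in acetonitrile than in toluene.

By charge is meant the IAO charge.

The labelled atoms are C5, O3, C1, S4 and N7, the atoms of the drawn ring, and the bonds that change at them are C5-O3 and S4-C1, which break, C1-O3, which rises to a double bond, and C5-N7, drawn double in the ring and triple in the product.

At the transition state the labelled atoms bear 0.21 e less charge, signs aside, than at the reactant end of the path.

Take 100 steps computed alike whose labelled atoms bear over 0.10 e less charge, signs aside, at the transition state: acetonitrile in the conductor-like model lowers the barrier in 31 of them, leaves it about the same in 35 and raises it in 34; this step is among the 31 with the lower barrier; in SMD acetonitrile lowers this step's barrier. This step's gas-phase barrier is better taken from ωB97M-V/def2-TZVP, which on the same geometries gives 42.1 kcal/mol.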